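I start from the drawing: `Fc1cc(F)cc([C:9]#[CH:5])c1.C1CO[BH:6]O1>>Fc1cc(F)cc([C:9](=[CH2:5])[B:6]2OCCO2)c1`. On the left, C9 and C5 are the two carbons of a triple bond. C9 carries a benzene ring with two fluorine atoms on it, and C5, at the end of the chain, carries one hydrogen. The second molecule is a five-membered ring of one boron, two oxygens and two carbons. In it, B6 is bonded to both oxygens and to H6.

On the right, two bonds have formed, C9-B6 and C5-H6, and one has broken, B6-H6. C9 now holds the boron group and the benzene ring, C5 holds two hydrogens, and a double bond joins the two carbons. As drawn, from left to right, this step is a hydroboration of an alkyne by a free monomeric borane, boron and hydrogen adding to one side over four centres.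

The saddle point and the minima on both sides were optimised at B3LYP-D3(BJ)/def2-SVP. Every other level here is a single point on those structures. Any barrier I read in a paper belongs to some level, which leaves two plain questions. How high is this barrier? And how far does the number differ from level to level?

What follows is electronic energy at B3LYP-D3(BJ)/def2-SVP in the gas phase, with each barrier counted from the separated molecules, wherever nothing else is named. The level of the structures themselves gives this step a barrier of 30.7 kcal/mol above the separated molecules, in electronic energy at B3LYP-D3(BJ)/def2-SVP in the gas phase. A single point with another basis set returns a barrier of 33.3 kcal/mol above the separated molecules, in electronic energy at B3LYP-D3(BJ)/6-31G(d)//B3LYP-D3(BJ)/def2-SVP in the gas phase. On those geometries, a different functional and basis set give a barrier of 34.1 kcal/mol above the separated molecules, in electronic energy at ωB97M-V/def2-TZVP//B3LYP-D3(BJ)/def2-SVP in the gas phase. A third single point, with another functional on that same basis set, has a barrier of 34.5 kcal/mol above the separated molecules, in electronic energy at ωB97X-D/def2-TZVP//B3LYP-D3(BJ)/def2-SVP in the gas phase.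

What does the whole step release, from the starting molecules to the product? The level of the structures gives a -52.1 kcal/mol reaction energy between the separate, relaxed molecules of the two sides, in electronic energy at B3LYP-D3(BJ)/def2-SVP in the gas phase. The single point with another basis set returns a -52.1 kcal/mol reaction energy between the separate, relaxed molecules of the two sides, in electronic energy at B3LYP-D3(BJ)/6-31G(d)//B3LYP-D3(BJ)/def2-SVP in the gas phase. On the same geometries, the next level gives a -49.1 kcal/mol reaction energy between the separate, relaxed molecules of the two sides, in electronic energy at ωB97M-V/def2-TZVP//B3LYP-D3(BJ)/def2-SVP in the gas phase. The third has a -49.3 kcal/mol reaction energy between the separate, relaxed molecules of the two sides, in electronic energy at ωB97X-D/def2-TZVP//B3LYP-D3(BJ)/def2-SVP in the gas phase.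

Back to the barrier, and to the gap between each single point and the level of the structures. The basis set comes up for inspection here. With B3LYP-D3(BJ)/def2-SVP as the reference, B3LYP-D3(BJ)/6-31G(d)//B3LYP-D3(BJ)/def2-SVP gives a barrier, counted from the separated molecules, that is 2.6 kcal/mol higher, in electronic energy in the gas phase. Now the two remaining single points, in the same order as before. With B3LYP-D3(BJ)/def2-SVP as the reference, ωB97M-V/def2-TZVP//B3LYP-D3(BJ)/def2-SVP gives a barrier, counted from the separated molecules, that is 3.4 kcal/mol higher, in electronic energy in the gas phase. The last of the three is this one. With B3LYP-D3(BJ)/def2-SVP as the reference, ωB97X-D/def2-TZVP//B3LYP-D3(BJ)/def2-SVP gives a barrier, counted from the separated molecules, that is 3.8 kcal/mol higher, in electronic energy in the gas phase.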